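`CC(=O)N(C)c1cc[c:2]([O:5][C:8](C)=[S:7])cc1`

The bond C2-S7 has to be made and the bond C2-O5 has to be broken in the step under discussion, `CC(=O)N(C)c1cc[c:2]([O:5][C:8](C)=[S:7])cc1>>CC(=O)N(C)c1cc[c:2]([S:7][C:8](C)=[O:5])cc1`. The step drawn here, read from left to right, is a 1,3 shift of an aryl group from oxygen to sulfur in O-aryl thiono compounds. Read from the drawing, the reactant has C2, a ring carbon, joined to O5, and O5 joined to C8; C8 carries a methyl group and a double bond to S7. The ring position opposite C2 bears the nitrogen of an amide, and that nitrogen carries a methyl group and an acetyl group. The remaining four ring carbons carry hydrogen, and both molecules as drawn are neutral, with no formal charges. In the product, C2 is joined to S7, S7 is joined to C8, and C8 carries the same methyl group and a double bond to O5. The chain of O5, C8 and S7 stays linked from one side of the arrow to the other, and the ring passes from one end of that chain to the other. Taken atom by atom, O5 begins with two neighbours, C2 and C8, and ends with C8 alone, while S7 begins with C8 alone and ends with two neighbours, C8 and C2. In the drawing, C8-S7 drops to a single bond and O5-C8 rises to a double bond.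

In what follows, here the level is B3LYP-D3(BJ)/def2-SVP in the gas phase, energies are told in electronic energy and a barrier is measured from the minimum at the reactant end of the path, save where something else is named. The bond orders are of Wiberg's kind, in the IAO basis. The path has a single stage.

Where do S7 and O5 stand from C2 near the start of the stretch in which the bonds change? At 2% of the stretch of the path in which the bonds change, the electronic energy at B3LYP-D3(BJ)/def2-SVP in the gas phase is 16.0 kcal/mol above the minimum at the reactant end of the path, with C2-S7 at 2.59 Å (bond order 0.07), C2-O5 at 1.45 Å (0.90).

Where does the transition state lie? The transition state lies at 49% of the stretch of the path in which the bonds change. How far have the changing bonds come at that transition state? At the transition state the two forming and breaking bonds stand, on average, at 54% of their change in bond order; under 40% counts as early and over 60% as late, so it is central; the per cent of the stretch measures something else, the place on the way.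

How high must the system climb to exchange O5 for S7 at C2? The climb comes out as a barrier of 41.6 kcal/mol above the minimum at the reactant end of the path, in electronic energy at B3LYP-D3(BJ)/def2-SVP in the gas phase. Beside it stands a barrier of 43.6 kcal/mol above the minimum at the reactant end of the path, in electronic energy at ωB97M-V/def2-TZVP//B3LYP-D3(BJ)/def2-SVP in the gas phase.

Next, the atom to look at is again C2, and at 76% of the stretch of the path in which the bonds change, the electronic energy at B3LYP-D3(BJ)/def2-SVP in the gas phase is 29.4 kcal/mol above the minimum at the reactant end of the path, with C2-S7 at 2.11 Å (bond order 0.86), C2-O5 at 2.11 Å (0.12). At 76% of that stretch the path is not yet at its end: the energy there lies 40.3 kcal/mol above the minimum at the product end of the path. The step comes out with a reaction energy of -10.9 kcal/mol between the minima at the two ends of the path, in electronic energy at B3LYP-D3(BJ)/def2-SVP in the gas phase.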